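The diene `C[C:4]1=[CH:1]C[CH:3]=[CH:9]1` is a cyclopentadiene with a methyl group on C4, an inner atom of the diene and the neighbour of its end atom C1. A methylene group links C1 to C3, the other end atom of the diene. The second molecule, `N#C[C:6]#[CH:8]`, is an alkyne with a cyano group on C6 and a hydrogen on C8. The whole step is `C[C:4]1=[CH:1]C[CH:3]=[CH:9]1.N#C[C:6]#[CH:8]>>C[C:4]1=[CH:9][C@H:3]2C[C@@H:1]1[CH:8]=[C:6]2C#N`. The step drawn here, read from left to right, is a Diels-Alder reaction with an alkyne as the dienophile. Two bonds form, C1-C8 and C3-C6, and each joins an end atom of the diene to an alkyne carbon. The cyano-bearing C6 bonds to C3, and the hydrogen-bearing C8 bonds to C1, the end atom beside the methyl-bearing C4. No link between two atoms is gone in the drawing; the other changes are changes of bond order. C1-C4 and C9-C3 each drop to a single bond, C4-C9 rises to a double bond, and C8-C6 drops from a triple bond to a double bond. The product `C[C:4]1=[CH:9][C@H:3]2C[C@@H:1]1[CH:8]=[C:6]2C#N` is one bicyclic molecule, a norbornadiene: a six-membered carbon ring of C1, C8, C6, C3, C9 and C4, spanned between C1 and C3 by the methylene group. In it, C1 and C3 are the two bridgehead stereocentres, each bearing one hydrogen. Everything here is at B3LYP-D3(BJ)/def2-SVP in the gas phase, the geometries and harmonic frequencies too; throughout this class two molecules become one; for both reaction energies the reactant side's energy is taken off the product side's: a difference between the separate, relaxed molecules of the two sides. This step's reaction energy: -39.8 kcal/mol in electronic energy, -34.9 kcal/mol with zero-point energy; the correction is +4.9 kcal/mol. Every vibration keeps some energy even at absolute zero, its zero-point energy; two molecules end as one, so free motion has turned into further vibrations, and the product side holds more zero-point energy. For the 22,029 computed steps of whatever class in which two molecules become one, the largest with 28 non-hydrogen atoms, the median of the corrections is +4.5 kcal/mol and four in five fall between +3.4 kcal/mol and +5.6 kcal/mol; for a similar step of a class not counted here: add 4.5 kcal/mol to its electronic reaction energy; margin 1.1 kcal/mol. That margin comes from the classes counted, most of them cycloadditions, and holds less often outside them. Counting this class alone, 121 steps give a median correction of +4.5 kcal/mol, four in five between +3.7 kcal/mol and +5.2 kcal/mol; this step lies inside that range. The reaction energy with zero-point energy of a further step of this class is estimated by its electronic reaction energy plus 4.5 kcal/mol, the margin being 0.8 kcal/mol, that range's farthest reach from its median; such a margin covers the correction alone and says nothing of how accurate either reaction energy is. On this step, by the count of molecules alone, -39.8 kcal/mol plus 4.5 kcal/mol gives -35.3 kcal/mol, 0.4 kcal/mol from the computed -34.9 kcal/mol: inside the count's margin of 1.1 kcal/mol. With the class known, -39.8 kcal/mol plus 4.5 kcal/mol comes to -35.3 kcal/mol, which leaves 0.4 kcal/mol to the computed -34.9 kcal/mol, inside the class's margin of 0.8 kcal/mol; on this step neither rule is the closer.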